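What barrier and what transition state belong to the step `FC(F)(F)[C:2](=[CH:4]/[CH3:3])/[CH:9]=[CH:5]/F>>FC(F)(F)/[C:2]([CH:4]=[CH2:3])=[CH:9]/[CH2:5]F`? The forecaster pictured a chain curled round so that H3 could pass from C3 to C5 through one cyclic transition state. As drawn, from left to right, this step is a [1,5]-sigmatropic hydrogen shift. Read off the drawing, H3 sits on the methyl carbon C3, C2 carries the trifluoromethyl group and C5 carries the fluorine. H3-C3 breaks and H3-C5 forms. C3-C4 and C2-C9 each rise to a double bond, while C4-C2 and C9-C5 each drop to a single bond. C5 ends up saturated, bearing the fluorine and the former H3.

The forecaster judged that the trifluoromethyl group would matter only slightly for the barrier. It argued that the fluorine should sit more comfortably on a saturated carbon than on an alkene carbon, which is probably mistaken here, as a single fluorine at the end of a chain usually prefers the alkene carbon. The forecaster concluded that the step should release energy, and it expected C5 to be a good acceptor for H3. A step of that kind should have a transition state displaced toward the reactant. It therefore expected an early transition state, with H3-C3 shorter than H3-C5. The forecaster expected a barrier somewhat below that of an unsubstituted pentadiene, and the stretching of both partial bonds should still cost energy. The forecaster guessed one figure for the barrier and one for each of the two partial bonds.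

Now to the calculation, where unless something else is named, an energy here is an electronic energy at ωB97M-V/def2-TZVP on geometries from B3LYP-D3(BJ)/def2-SVP in the gas phase and a barrier is counted from the reactant at its lowest located minimum. The computed profile has a barrier that comes to 38.8 kcal/mol in electronic energy above the reactant at its lowest located minimum at ωB97M-V/def2-TZVP//B3LYP-D3(BJ)/def2-SVP in the gas phase. The blind forecast of 33.0 kcal/mol for the barrier in electronic energy above the reactant at its lowest located minimum at ωB97M-V/def2-TZVP//B3LYP-D3(BJ)/def2-SVP in the gas phase came out 5.8 kcal/mol too low. Across the whole step the calculation has a 4.7 kcal/mol reaction energy in electronic energy between the reactant and the product, each at its lowest located minimum at ωB97M-V/def2-TZVP//B3LYP-D3(BJ)/def2-SVP in the gas phase. The blind forecast that the step would release energy does not hold at this level.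

The geometry comes next. For the bond that breaks, the path opens with an H3-C3 distance of 1.10 Å at the reactant end of the path, and the optimised saddle point has an H3-C3 distance of 1.43 Å at the transition state. The forecast of 1.38 Å for H3-C3 came out 0.05 Å too short, which counts as a hit. On the receiving side, the same structure has an H3-C5 distance of 1.43 Å. The forecast of 1.46 Å for H3-C5 came out 0.03 Å too long, which counts as a hit. The path ends at an H3-C5 distance of 1.10 Å at the product end of the path.

Bonding and charge complete the description, and charges are IAO charges and bond orders are Wiberg bond orders in the IAO basis, at B3LYP-D3(BJ)/def2-SVP. The two bonds to the migrating atom show an H3-C5 bond order of 0.46 at the transition state and an H3-C3 bond order of 0.46. The carbon chain shows a C3-C4 bond order of 1.40 and a C2-C9 bond order of 1.44. It also shows a C4-C2 bond order of 1.41 and a C9-C5 bond order of 1.34. The migrating atom carries a charge of 0.14 e on H3 at the reactant end of the path and a charge of 0.14 e on H3 at the transition state. The carbon it leaves has a charge of -0.39 e on C3 at the reactant end of the path and a charge of -0.33 e on C3 at the transition state. The carbon it reaches has a charge of 0.17 e on C5 at the reactant end of the path and a charge of 0.10 e on C5 at the transition state.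

Seen as a whole, the path runs in one stage. The remaining question is how far the bonds have come. H3-C5 has made 49% of its change in bond order at the transition state, and H3-C3 has made 53% of its change in bond order. The two forming and breaking bonds have made 51% of their change in bond order on average. The blind forecast that the transition state would be early does not hold: this is a central transition state.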